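In `[H]/N=[C:5](\C/[N:2]=[C:4](/C)N)[NH:3]C>>[H]/N=[C:5]1\C[N:2]1[C@:4](C)(N)[NH:3]C`, the bonds to be made are N3-C4 and C5-N2, and the bond to be broken is N3-C5. What is called its class here: steps of two public data sets, computed anew, whose bonds form, break and change in order between the same elements and in the same pattern as this one's.

What is the reactant? It is an open chain of two amidine units joined through one methylene carbon. In the first unit, C5 carries a doubly bonded nitrogen with one hydrogen, the methylene carbon and N3; N3 bears a hydrogen and a methyl group. In the second unit, C4 carries a methyl group, an amino group and the doubly bonded N2, and N2 is attached to the methylene carbon.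

What passes from one unit to the other? N3 is detached from C5 and attached to C4, and it keeps its hydrogen and its methyl group. At C5 the place of N3 is taken by N2. C4-N2 drops to a single bond.

Which bonds stay as drawn? The methylene carbon stays joined to C5 and to N2, the doubly bonded nitrogen stays on C5, and the methyl and amino groups stay on C4.

What shape do the reacting atoms take at the saddle point? N2, N3, C4 and C5 form a ring of four atoms there.

What is new in the product? It holds a three-membered ring of C5, N2 and the methylene carbon, with the doubly bonded nitrogen on C5 outside the ring. N2 now bears three single bonds, to C5, C4 and the methylene carbon. C4 now bears the methyl group, the amino group, N2 and N3, all by single bonds, and is drawn as a stereocentre.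

Both barriers are electronic energies in the gas phase, counted from the minimum at the reactant end of the path, on geometries from B3LYP-D3(BJ)/def2-SVP. The barrier of this step: 72.8 kcal/mol at M06-2X/def2-TZVP; 72.4 kcal/mol at ωB97M-V/def2-TZVP; the move, -0.4 kcal/mol. Its class, 101 steps computed alike, has a median of -0.8 kcal/mol for that change, with eight of ten from -1.9 kcal/mol to +0.4 kcal/mol: this step lies inside that span. Add the class's median to a barrier at M06-2X/def2-TZVP: in eight of ten or more of these steps the sum lay within 1.2 kcal/mol of the barrier at ωB97M-V/def2-TZVP; on a next step of the class allow for as much. For this step too the sum came within the allowance: 72.0 kcal/mol, 0.4 kcal/mol from its barrier at ωB97M-V/def2-TZVP; taken as it is, the barrier at M06-2X/def2-TZVP misses that at ωB97M-V/def2-TZVP by 0.4 kcal/mol; this step is itself among the 101 steps counted.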